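`c1(oc2ccccc2n1C[N:2]1CCCC1)=O.C=C[CH2:1][Br:7]`

The bonds to make and break are N2-C1 and C1-Br7, and you can read both off the drawing in front of you: `c1(oc2ccccc2n1C[N:2]1CCCC1)=O.C=C[CH2:1][Br:7]>>[CH2:1](C=C)[N+:2]1(CCCC1)Cn1c(=O)oc2c1cccc2.[Br-:7]`. N2-C1 forms. C1-Br7 breaks. In kind, the step is a displacement of halide from an alkyl halide by a tertiary amine.

What sits around these atoms? Look at the substrate and you see a saturated five-membered ring. N2 is a member of that ring, and its remaining substituent is a methylene group that ties it to the ring nitrogen of the benzo-fused heterocycle with the carbonyl group. Now look at the allyl bromide. C1 bears Br7 and two hydrogens, and the vinyl group stands right next to it. On the product side, N2 carries a formal positive charge and Br7 is a bromide anion.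

So you have three questions to ask. How long are these two bonds at the saddle point? Which partner gives up electrons? And how high does the barrier lie?

Take the bond that breaks. Compare C1-Br7 measuring 1.96 Å at the path's reactant end with a C1-Br7 separation of 2.56 Å at the saddle. For the new bond, set N2-C1 measuring 2.00 Å at the saddle beside N2-C1 at 1.51 Å at the product end of the path.

Next, the bonding itself. Here, GFN2-xTB provided charges and Wiberg bond orders. What do the two bonds carry? The computation shows N2-C1 with a bond order of 0.33 in the transition state, beside C1-Br7 with a bond order of 0.46.

Which partner gives electrons, then? In the calculation, the substrate has given up charge at the saddle point, and the allyl bromide has taken up charge at the transition state.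

Now for the height. The neural network potential OrbMol v2 gave structures and energies. Values are gas-phase electronic energy, counted from the isolated molecules, unless said otherwise. What do you get for this step? It has a barrier that comes to 20.8 kcal/mol. The barrier comes from a single initial conformer. The potential approximates ωB97M-V with def2-TZVPD.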